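We begin with the ring of five reacting atoms at the saddle point, where the bonds change. You find its members in this reaction: `c1ccc(C[S@:4]([S:5][CH3:8])=[O:2])cc1>>[CH2:8]=[S:5].c1ccc(C[S:4][OH:2])cc1`. As drawn, from left to right, this step is a syn elimination of a thiosulfinate over five centres, giving a thiocarbonyl compound and a sulfenic acid.

What is the starting molecule? It has a chain of two sulfur atoms, S4 and S5, joined by a single bond. S4 is the stereocentre as drawn: it carries the double-bonded oxygen O2, a benzyl group and S5. S5 is two-coordinate, with S4 and C8 as its neighbours. C8 is a methyl carbon, and H8 is one of its three hydrogens. Which atom takes H8? Look at O2: it bears no hydrogen in the reactant, and it bears H8 in the sulfenic acid. H8-O2 forms and H8-C8 breaks. What happens between the two sulfur atoms? S5-S4 breaks, and the molecule comes apart into two products. C8-S5 rises to a double bond, which gives the thiocarbonyl compound, with C8 as a methylene end and S5 as its terminal sulfur. S4-O2 drops to a single bond, and S4 now bears the benzyl group and a hydroxyl oxygen.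

In this class one molecule passes through the saddle point; its barriers here are measured from the reactant at its lowest located minimum, at B3LYP-D3(BJ)/def2-SVP, on that level's own geometries and harmonic frequencies, the gas ideal at 1 atm, 298.15 K. Zero-point energy, thermal enthalpy and entropy all change on the way up; the first two changes, and minus the temperature times the third, make the electronic barrier a free energy of activation. For this step the calculation gives 18.9 kcal/mol in electronic energy and 15.8 kcal/mol in free energy: its correction is -3.1 kcal/mol. Four in five corrections among 96 counted steps of this class fall between -4.1 kcal/mol and -2.8 kcal/mol; the median is -3.2 kcal/mol; the step told here lies inside that range. The rule to carry over: electronic barrier less 3.2 kcal/mol gives the barrier in free energy, within 0.9 kcal/mol for at least four in five counted steps. Checked on this step itself: 15.7 kcal/mol from the rule, 15.8 kcal/mol from the calculation, a distance of 0.1 kcal/mol, inside the margin. The def2-SVP basis is too small for the bonds of oxidised sulfur. With the geometries unchanged, a better level, ωB97M-V/def2-TZVP, gives this step an electronic barrier of 29.8 kcal/mol.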